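Here is today's step, with the reacting atoms labelled: `FC(F)(F)[C:3]1=[C:6](c2ccccn2)[CH2:2][N:1]=[N:8][CH2:9]1>>FC(F)(F)[C:3]([C:6](c1ccccn1)=[CH2:2])=[CH2:9].[N:1]#[N:8]`.

The forecaster pictured C2-N1 and C9-N8 lengthening together as the ring let go of dinitrogen. Six electrons should move around the ring in a single cyclic array. Before we follow that reasoning any further, what can you read off the drawing for yourself?

The reactant has a six-membered ring. Walk around it and you meet C3, C6, C2, N1, N8 and C9. N1 and N8 are joined by a double bond, and so are C3 and C6. C2 and C9 are the two methylene carbons, each bonded to one nitrogen. C6 carries the pyridyl ring and C3 carries the trifluoromethyl group. On the product side, C2-N1 and C9-N8 break and the two nitrogens leave as dinitrogen. C2-C6 and C3-C9 each rise to a double bond, and C6-C3 drops to a single bond. The step drawn here, read from left to right, is a retro-Diels-Alder loss of dinitrogen from a 3,6-dihydropyridazine to a diene.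

Now back to the forecaster. How high should the climb be? The forecaster reasoned that dinitrogen would be an exceptionally stable fragment to lose. The forecaster judged the driving force to be very large. The forecaster argued that the forming nitrogen triple bond should keep the barrier down.

What about the bonds at the transition state? Both carbon-nitrogen bonds should be stretched there, with neither one severed. The forecaster reasoned that the substituents would make the two bonds differ slightly. The pyridyl ring on C6 could delocalize the developing double bond between C6 and C2. The forecaster inferred that C2-N1 should loosen sooner and should be the longer of the two. C9-N8 should stay the shorter, with C3 carrying only a trifluoromethyl group that would not conjugate.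

And where on the path should the transition state stand? The forecaster pictured both bonds partly broken and the nitrogen fragment not yet free. The forecaster concluded that the transition state should be central.

Now open the calculation. Unless something else is named, an energy here is a free energy (harmonic, 1 M) at ωB97M-V/def2-TZVP on geometries from B3LYP-D3(BJ)/def2-SVP in the gas phase, and a barrier is counted from the minimum at the reactant end of the path.

What does the whole step give back? Across the step the calculation gives a reaction energy of -45.4 kcal/mol in free energy (harmonic, 1 M) between the minima at the two ends of the path at ωB97M-V/def2-TZVP//B3LYP-D3(BJ)/def2-SVP in the gas phase.

And the climb? The computed path shows a barrier in free energy (harmonic, 1 M) above the minimum at the reactant end of the path at ωB97M-V/def2-TZVP//B3LYP-D3(BJ)/def2-SVP in the gas phase that comes to 11.3 kcal/mol. The blind forecast of 28.0 kcal/mol for the barrier in free energy (harmonic, 1 M) above the minimum at the reactant end of the path at ωB97M-V/def2-TZVP//B3LYP-D3(BJ)/def2-SVP in the gas phase lies 16.7 kcal/mol over the calculated value.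

What sort of path is this? The path has a single stage. Its transition state has a single imaginary frequency of 539i cm-1.

Take C2-N1, the bond on the pyridyl side of the ring. The optimised structures give a C2-N1 distance of 1.50 Å at the reactant end of the path and a C2-N1 distance of 1.82 Å at the transition state. The forecast of 2.15 Å for C2-N1 is 0.33 Å longer than the calculated value.

Now cross to the other side of the ring. For C9-N8 the calculation has a C9-N8 distance of 1.51 Å at the reactant end of the path and a C9-N8 distance of 1.86 Å at the transition state. On this second bond, the forecast of 2.05 Å for C9-N8 is 0.19 Å longer than the calculated value. Set the two side by side: C2-N1 at the transition state, 1.82 Å, is shorter than C9-N8, 1.86 Å.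

Lengths are one ruler, and here is another: the bond orders are of Wiberg's kind, in the IAO basis and the charges are IAO charges, at B3LYP-D3(BJ)/def2-SVP. The bond order of C2-N1 at the transition state, 0.58, and that of C9-N8, 0.56, are about the same. Around the carbon frame you find a C2-C6 bond order of 1.27 at the transition state, a C3-C9 bond order of 1.30 and a C6-C3 bond order of 1.46. Between the two nitrogens the structure has an N8-N1 bond order of 2.37.

How far along does that put the breaking bonds? C2-N1 has covered 39% of the way to its product bond order, and C9-N8 has covered 41% of the way to its product bond order. On average the two breaking bonds stand at 40% of their change in bond order.

Are the two in step? C9-N8 and C2-N1 are about equally far along at the transition state, with a synchronicity of 0.98 at the transition state. Along the path C9-N8 and C2-N1 change together. Look at the vibration as well: C2-N1 makes up 50% of the stretching of the two breaking bonds in the imaginary mode, and C9-N8 makes up 50% of the stretching of the two breaking bonds in the imaginary mode.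

That leaves the look of the transition state: the blind forecast that the transition state would be central holds: the transition state is central.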